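In the reactant `FC(F)(F)O[C:6]([S:9][CH2:5][CH:4]=[CH2:7])=[CH2:2]` the sulfur S9 sits between two carbon fragments. On one side it is bonded to C5, a methylene carbon that continues through C4 to the terminal methylene C7. On the other side it is bonded to C6, which is doubly bonded to the terminal methylene C2 and also carries a trifluoromethoxy group through oxygen. No other substituent stands on the reacting atoms.

Which bonds must change to reach `FC(F)(F)O[C:6](=[S:9])[CH2:2][CH2:7][CH:4]=[CH2:5]`? C2-C7 forms and S9-C5 breaks. C6-S9 rises to a double bond while C2-C6 drops to a single bond. In the allyl part, C5-C4 rises to a double bond and C4-C7 drops to a single bond. The reacting atoms make a ring of six at the transition state, and the path studied is the boat.

What would one expect from the structures alone? The forecaster pictured a single shift of six electrons around the ring, so the path should run smoothly through one saddle with no intermediate. The forecaster reasoned that the bond from sulfur to the allyl carbon is weak and that the allyl fragment would gain stabilisation on loosening, so the cleavage was expected to change ahead of the new carbon-carbon bond. The transition state was expected to be central. For the barrier, the forecaster thought that rearrangements of this sulfur type should not cost much, and it reasoned that the boat arrangement would add a penalty.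

Two conventions are needed now. For energies, unless something else is named, an energy here is an electronic energy at B3LYP-D3(BJ)/def2-SVP in the gas phase, and a barrier is counted from the minimum at the reactant end of the path. For the bonds, by bond order is meant the Wiberg bond order in the IAO basis.

Where do the atoms stand at the reactant end of the stretch? The distance between the two terminal methylene carbons and the bond from sulfur to C5 are the things to look at: 2% into the stretch of the path in which the bonds change, the electronic energy at B3LYP-D3(BJ)/def2-SVP in the gas phase stands at 8.2 kcal/mol above the minimum at the reactant end of the path; C2-C7 is 2.89 Å long (bond order 0.02), S9-C5 is 1.93 Å long (0.88).

Where does the top of the path lie? In the calculation, the transition state comes at 52% of the stretch of the path in which the bonds change. On its position: the blind forecast that the transition state would be central holds: judged by how far the bond changes have come, the transition state is central.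

How high is that top? The path's own level yields a barrier of 20.6 kcal/mol in electronic energy above the minimum at the reactant end of the path at B3LYP-D3(BJ)/def2-SVP in the gas phase. A single-point energy on the same geometries puts beside it a barrier of 27.1 kcal/mol in electronic energy above the minimum at the reactant end of the path at ωB97M-V/def2-TZVP//B3LYP-D3(BJ)/def2-SVP in the gas phase. Regarding the height, the blind forecast of 28.0 kcal/mol for the barrier in electronic energy above the minimum at the reactant end of the path at B3LYP-D3(BJ)/def2-SVP in the gas phase came out 7.4 kcal/mol too high.

How do the two main bonds stand relative to each other? Two markers exist for this: S9-C5 is half changed at 48% of the stretch of the path in which the bonds change, and C2-C7 is half changed at 61% of that stretch. The blind forecast that S9-C5 would change before C2-C7 along the path has the numbers leaning in its favour: they put S9-C5 ahead, though not by enough on every measure for a firm call.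

Does the profile show anything beside the one saddle? The forecast that the path would run in one stage holds: the path has a single stage.

What remains is the product end, where the same two distances are worth a look again: 98% into the stretch of the path in which the bonds change, the electronic energy at B3LYP-D3(BJ)/def2-SVP in the gas phase stands at 2.8 kcal/mol above the minimum at the reactant end of the path; C2-C7 is 1.62 Å long (bond order 0.91), S9-C5 is 2.81 Å long (0.05).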